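How close did a forecast made from the structures alone come to the calculation for this step?

Let us go through it slowly, one item at a time. The forecaster could see the structures, the bonds that change, the level, the medium and what was asked, and it saw no number from the calculation. The step in front of it was `Br/[CH:9]=[CH:6]/[CH:5]=[CH2:4].C/[CH:7]=[CH:2]/C=O>>C[C@H:7]1[C@H:9](Br)[CH:6]=[CH:5][CH2:4][C@@H:2]1C=O`. The step drawn here, read from left to right, is a Diels-Alder reaction. Partner A is `[CH2:4]=[CH:5]/[CH:6]=[CH:9]/Br`, which bears C4, C5, C6 and C9, and partner B is `C/[CH:7]=[CH:2]/C=O`, which bears C2 and C7.

Read the drawing with me first, because everything else starts there. C4 is the unsubstituted methylene end of partner A, and C9 at the other end carries the bromine. In partner B, C2 carries the formyl group and C7 the methyl group. Two bonds form, C4-C2 and C9-C7, and a six-membered ring closes. C4-C5 and C6-C9 drop to single bonds, C5-C6 rises to a double bond, and C2-C7 drops to a single bond.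

Now follow the forecaster. It reasoned that bromine left C4 as the nucleophilic end of partner A. It reasoned that C7 was the electrophilic carbon of partner B. The forecaster concluded that the two partners were poorly matched in polarization, since the new bonds joined C4 to C2 and C9 to C7. The forecaster expected that mismatch to raise the free-energy barrier, and it expected the cost of bringing two molecules together to add further. The forecaster reasoned that C9-C7 would be the longer forming bond because it joined two substituted carbons. It expected C4-C2 to be the shorter one because it started from the unsubstituted end of partner A. The forecaster pictured a transition state roughly midway between reactants and product.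

Now we can open the calculation and take the items in turn. The transition state it locates is endo, with the formyl group s-cis to the C2-C7 double bond, and its reacting atoms form a ring of six atoms. Start with the two forming bonds. The optimised structure has C4-C2 measuring 2.36 Å at the transition state. The forecast of 2.20 Å for C4-C2 turned out 0.16 Å too short. Its second forming bond shows C9-C7 measuring 2.15 Å. The forecast of 2.32 Å for C9-C7 turned out 0.17 Å too long. For comparison, the finished ring has C4-C2 measuring 1.55 Å at the product end of the path and C9-C7 measuring 1.55 Å.

Lengths are one measure, and bonding is another, so let us ask how much bonding exists at the saddle point. By bond order is meant the Wiberg bond order in the IAO basis, by charge the IAO charge, at B3LYP-D3(BJ)/def2-SVP. The forming bonds carry a bond order of 0.29 for C4-C2 at the transition state and a bond order of 0.42 for C9-C7. Partner A shows a bond order of 1.52 for C4-C5, a bond order of 1.44 for C6-C9 and a bond order of 1.38 for C5-C6. Partner B shows a bond order of 1.41 for C2-C7.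

How far along the way does that place the system? C4-C2 has covered 29% of the way to its product bond order, and C9-C7 has covered 42% of the way to its product bond order. On average the two forming bonds stand at 36% of their change in bond order, with a synchronicity of 0.82 at the transition state. The blind forecast that the transition state would be central does not hold: this is an early transition state. Along the path the bonds change in one stage.

Two further views of the electrons are worth a moment before we reach the energies. For the separated partners, the gap from the HOMO of partner A to the LUMO of partner B at B3LYP-D3(BJ)/def2-SVP, 4.7 eV, is smaller than the gap from the HOMO of partner B to the LUMO of partner A at B3LYP-D3(BJ)/def2-SVP, 5.6 eV. At the saddle point, partner A has given up 0.06 e of charge at the transition state, and partner B has taken up 0.06 e of charge at the transition state.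

That leaves the energies, which we take last. Unless something else is named, barriers are counted from the separated molecules and given in free energy (low modes after Grimme, 1 atm), in the gas phase, at ωB97M-V/def2-TZVP//B3LYP-D3(BJ)/def2-SVP. We begin with the cost of deforming the partners, set against what they gain from each other. The 21.0 kcal/mol of electronic energy to distort partner A, the 12.1 kcal/mol of electronic energy to distort partner B and the electronic interaction energy of -20.3 kcal/mol between them add up to the barrier of 12.8 kcal/mol in electronic energy above the separated molecules at B3LYP-D3(BJ)/def2-SVP in the gas phase. For the step as a whole, the calculation arrives at a reaction energy of -23.9 kcal/mol at ωB97M-V/def2-TZVP//B3LYP-D3(BJ)/def2-SVP in the gas phase, in free energy (low modes after Grimme, 1 atm), between the separate, relaxed molecules of the two sides. The last question is how high the barrier stands in free energy. Level after level on the same structures (the saddle point and the minima on both sides, from B3LYP-D3(BJ)/def2-SVP), the barrier in free energy (low modes after Grimme, 1 atm) above the separated molecules in the gas phase reads 28.9 kcal/mol at B3LYP-D3(BJ)/def2-SVP, 33.5 kcal/mol at B3LYP-D3(BJ)/def2-TZVP, 33.3 kcal/mol at ωB97X-D/def2-SVP, 37.8 kcal/mol at ωB97X-D/def2-TZVP and 35.5 kcal/mol at ωB97M-V/def2-TZVP. The blind forecast of 29.0 kcal/mol for the barrier in free energy (low modes after Grimme, 1 atm) above the separated molecules at ωB97M-V/def2-TZVP//B3LYP-D3(BJ)/def2-SVP in the gas phase turned out 6.5 kcal/mol too low.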